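How high is the barrier of this step, and how long are the forming and the breaking bond at its transition state?

Let us begin with what a forecaster could see, and what it could not. It could see the drawn structures and which bonds change, and it could see no number of the calculation. Here is the step as drawn: `c1c(O)c[c:2]([cH:3][c:1]1[O:5][C:7]([CH:8]=[CH2:6])(C)C)C1C[C@H](N(C(=O)C)N=1)c1cccc(c1)O>>C(N1N=C(C[C@H]1c1cc(O)ccc1)[C:2]1[C@@H:3]([CH2:6][CH:8]=[C:7](C)C)[C:1](=[O:5])C=C(C=1)O)(=O)C`.

Read the reactant slowly. O5 links the ring carbon C1 to C7, and C7 carries two methyl groups and a vinyl group made of C8 and C6. C3 is the ring carbon between C1 and C2, and C2 carries the five-membered ring. Now read the product. C6-C3 forms and C7-O5 breaks. O5-C1 rises to a double bond, and so does C8-C7, while C6-C8 becomes a single bond. C1-C3 and C2-C3 drop to single bonds, and C3 now bears the chain of C6, C8 and C7.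

In kind, the step is the Claisen rearrangement of an allyl aryl ether.

The forecaster reasoned that the ring would give up its conjugation on going to the dienone, and that this should cost energy. The forecaster judged that the two methyl groups on C7 would weaken C7-O5 and stabilise the allyl fragment, and that this should bring the barrier down. It thought the group on C2 could add some further stabilisation. It expected both partial bonds at the saddle point to be long. The forecaster reasoned that C3 would resist bonding until the ring gave up its conjugation, so the forming bond should be slightly longer than the breaking one.

Now turn to the calculation. Both energies and geometries were taken from a neural network potential, OrbMol v2. For the energies, the scale is gas-phase electronic energy, from the starting minimum, where nothing else is named.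

Take the height of the step before anything else. The reactant faces a barrier of 31.4 kcal/mol. The blind forecast of 29.0 kcal/mol for the barrier turned out 2.4 kcal/mol too low. Over the whole step, the computation returns a reaction energy that comes to 2.9 kcal/mol between the path's two minima. One starting conformer underlies the barrier.

Next come the bonds themselves. GFN2-xTB provided the Wiberg bond orders. The two drawn as forming and breaking carry a C6-C3 bond order of 0.33 in the transition structure and a C7-O5 bond order of 0.27. The ring bonds around C3 come in with a C1-C3 bond order of 1.19 and a C2-C3 bond order of 1.23. The remaining three on our list show an O5-C1 bond order of 1.44, a C8-C7 bond order of 1.39 and a C6-C8 bond order of 1.49.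

That leaves the lengths you asked about. For the breaking bond, the optimised structures have C7-O5 at 1.46 Å at the path's reactant end and C7-O5 at 2.12 Å at the transition state. The guess of 2.38 Å for C7-O5 came out 0.26 Å too long. For the forming bond, they have a C6-C3 separation of 1.57 Å at the path's end and C6-C3 at 2.18 Å at the transition state. The forecast of 2.50 Å for C6-C3 ended up 0.32 Å too long. The potential was fitted to ωB97M-V with def2-TZVPD. A shift fitted to DFT on steps of this kind lowered the energy of the saddle point by three tenths of a kcal/mol.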